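`Br[C:1]#[N+:7][O-:3].CCN(C)[C:2]#[N:8]`

Five atoms make up the ring in which the bonds change at the saddle point: C1, N7 and O3 of one molecule, C2 and N8 of the other. The reaction as drawn is `Br[C:1]#[N+:7][O-:3].CCN(C)[C:2]#[N:8]>>CCN(C)[c:2]1[o:3][n:7][c:1](Br)[n:8]1`.

The step drawn here, read from left to right, is a 1,3-dipolar cycloaddition of a nitrile oxide to a nitrile.

What is the three-atom partner? It is the nitrile oxide `[O-:3][N+:7]#[C:1]Br`. Its chain of reacting atoms runs from C1 through N7 to O3. C1 carries a bromine atom and is joined to N7 by a triple bond. N7 bears a formal positive charge and O3 a formal negative charge, and a single bond links the two.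

What is the two-atom partner? It is the nitrile `CCN(C)[C:2]#[N:8]`. C2 and N8 are joined by a triple bond. N8 is the terminal atom of the molecule and carries no further group. C2 carries a nitrogen atom, and that nitrogen bears an ethyl group and a methyl group.

Which atoms meet? N8 joins C1 and C2 joins O3. Two bonds form, C1-N8 and O3-C2, and they link the ends of the chain of three atoms to the two atoms of the nitrile.

What becomes of the bonds already there? C1-N7 and N8-C2 are each a triple bond in the reactant; in the ring of the product, written with localised bonds, each is a double bond. N7-O3 is drawn as a single bond on both sides of the arrow.

What is new in the product `CCN(C)[c:2]1[n:8][c:1](Br)[n:7][o:3]1`? A ring of C2, O3, N7, C1 and N8 now stands where the two open molecules stood, and it carries no formal charges. C1 holds the bromine atom as its substituent on the ring, and C2 holds the nitrogen with its ethyl and methyl groups.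

Counted from the separated molecules; in this class two molecules meet at the saddle point; all at B3LYP-D3(BJ)/def2-SVP, geometries and harmonic frequencies too, as ideal gases at 298.15 K and 1 atm each. The Gibbs free energy of activation is the electronic barrier plus the changes in zero-point energy and thermal enthalpy, plus the entropy term, which is minus the temperature times the change in entropy. This reaction's barrier: 7.0 kcal/mol in electronic energy, 18.9 kcal/mol in free energy; the correction is +11.9 kcal/mol. The entropy term alone comes to +12.1 kcal/mol: at the saddle point two molecules move as one unit, and free motion has turned into vibration. Over 56 counted reactions of the class: a median of +12.7 kcal/mol, +11.7 kcal/mol to +13.6 kcal/mol for four in five; here it lies inside that range. For a further reaction of the class: its electronic barrier plus 12.7 kcal/mol, margin 1.0 kcal/mol: enough in at least four of five counted reactions. Here: 7.0 kcal/mol plus 12.7 kcal/mol makes 19.7 kcal/mol, against 18.9 kcal/mol computed: 0.8 kcal/mol apart, inside the margin.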